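`[cH:7]1[cH:3][n:9][n:2][cH:10][n:6]1.COC[C:8]#[C:11]C`

Notes to self, starting from the drawing, at the atoms that react. On the alkyne, C8 carries a methoxymethyl group and C11 a methyl group. On the ring partner, C3 and C10 each carry one hydrogen; C3 has C7 and N9 as ring neighbours, and C10 stands between N2 and N6. The two molecules on the left are `c1cnncn1`, a six-membered ring of three carbons and three nitrogens, and the alkyne `CC#CCOC`. The full step as drawn is `[cH:7]1[cH:3][n:9][n:2][cH:10][n:6]1.COC[C:8]#[C:11]C>>COC[C:8]1=[C:11](C)[C@H:10]2[N:2]=[N:9][C@@H:3]1[CH:7]=[N:6]2`.

The step drawn here, read from left to right, is a Diels-Alder reaction of an azine with an alkyne.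

The right side holds one molecule, `COC[C:8]1=[C:11](C)[C@@H:10]2[N:6]=[CH:7][C@H:3]1[N:9]=[N:2]2`, a bicycle with C3 and C10 as its bridgeheads. Two new bonds make it: C3-C8 forms and C10-C11 forms. No connection between two atoms is gone; the differences among the old connections are in bond order. Three two-atom bridges join C3 and C10, and each bridge is a double bond in the product: C8-C11, once the triple bond, then N9-N2 and C7-N6. C3-N9, N2-C10, C7-C3 and C10-N6 are drawn as single bonds. C3 and C10 each end up with four single bonds, one of them to hydrogen.

A reaction energy is the difference between the separate, relaxed molecules of the two sides; one set of geometries, optimised at B3LYP-D3(BJ)/def2-SVP, serves both levels; all energies are electronic energies in the gas phase. The reaction energy of this step is -21.4 kcal/mol at B3LYP/def2-SVP, -31.3 kcal/mol at B3LYP-D3(BJ)/def2-SVP; the shift is -9.9 kcal/mol. Within the class, over 182 counted steps, the median shift is -8.8 kcal/mol, with eight of ten between -11.0 kcal/mol and -6.9 kcal/mol; this step, one of those counted, lies inside that span. As to a further step of the class, its reaction energy at B3LYP/def2-SVP less 8.8 kcal/mol stands for the one at B3LYP-D3(BJ)/def2-SVP, give or take 2.2 kcal/mol (how far that span reaches from its median); that margin is on the change of level alone. On this step: -21.4 kcal/mol less 8.8 kcal/mol gives -30.2 kcal/mol; at B3LYP-D3(BJ)/def2-SVP the calculation gives -31.3 kcal/mol, 1.1 kcal/mol away, inside the margin; without the median shift the two values lie 9.9 kcal/mol apart.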